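What happens, bond by bond, along the path from `FC(F)(F)[n:4]1[n:8][n:2][c:1](-c2ccccc2)[n:3]1` to `FC(F)(F)[N-][N+]#Cc1ccccc1` and `N#N`, and how high is its barrier?

Two bonds have to break, C1-N2 and N4-N8. No bond has to be made between atoms that start apart. The reactant is a five-membered ring of four nitrogens and one carbon. In labels it reads `FC(F)(F)[n:4]1[n:8][n:2][c:1](-c2ccccc2)[n:3]1`. Going round from C1, the ring atoms are N2, N8, N4 and N3, and then C1 again. The phenyl group stands on C1, the trifluoromethyl group on N4, and N2, N3 and N8 carry no substituent.

Breaking C1-N2 and N4-N8 cuts the ring in two places. C1 parts from its neighbour N2, and N4 parts from its neighbour N8. N3 keeps both of its ring neighbours. The pair N8 and N2 leaves as `[N:8]#[N:2]`. The other fragment is the open chain of N4, N3 and C1, drawn as `FC(F)(F)[N-:4][N+:3]#[C:1]c1ccccc1`, with the trifluoromethyl group still on N4 and the phenyl group still on C1. Two further bonds stay between the same atoms and change in order, C1-N3 and N8-N2. Both are drawn as triple bonds in the products. The open chain carries a formal negative charge on N4 and a formal positive charge on N3.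

As drawn, from left to right, this step is a loss of dinitrogen from a 2,5-disubstituted tetrazole to a nitrile imine.

Several things are open. Does the path run through one stage or several? Do C1-N2 and N4-N8 go together, or one after the other? Where on the path does the transition state lie? How high is the barrier, and where does the product end lie in energy?

Two conventions apply from here on. Energies are given in electronic energy at B3LYP-D3(BJ)/def2-SVP in the gas phase, unless something else is named, and a barrier is counted from the minimum at the reactant end of the path. Bond orders are Wiberg bond orders in the IAO basis and charges are IAO charges.

The shape of the path comes at the start of the answer: the path has a single stage. The two ring bonds that break are the next thing to compare. Along the path N4-N8 changes before C1-N2. In the ring, N4-N8 is half changed at 30% of the stretch of the path in which the bonds change, and C1-N2 is half changed at 56% of that stretch.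

The place to look next is the saddle point, and in the molecule there the same two ring bonds, C1-N2 and N4-N8. The transition state comes at 60% of that stretch. 60% into the stretch of the path in which the bonds change, the electronic energy at B3LYP-D3(BJ)/def2-SVP in the gas phase stands at 31.1 kcal/mol above the minimum at the reactant end of the path; C1-N2 is 1.75 Å long (bond order 0.55), N4-N8 is 2.21 Å long (0.29). Judged by how far the bond changes have come, the transition state is late. The height of this saddle point comes out as a barrier of 31.1 kcal/mol in electronic energy above the minimum at the reactant end of the path at B3LYP-D3(BJ)/def2-SVP in the gas phase. Beside it stands a barrier of 37.2 kcal/mol in electronic energy above the minimum at the reactant end of the path at ωB97M-V/def2-TZVP//B3LYP-D3(BJ)/def2-SVP in the gas phase.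

Beyond the saddle point, the two ring bonds are worth reading once more, at the close of the stretch in which they change. 99% into the stretch of the path in which the bonds change, the electronic energy at B3LYP-D3(BJ)/def2-SVP in the gas phase stands at 17.1 kcal/mol above the minimum at the reactant end of the path; C1-N2 is 2.39 Å long (bond order 0.07), N4-N8 is 2.52 Å long (0.07). At 99% of that stretch the path is not yet at its end: the energy there lies 9.3 kcal/mol above the minimum at the product end of the path. The step carries a 7.8 kcal/mol reaction energy in electronic energy between the minima at the two ends of the path at B3LYP-D3(BJ)/def2-SVP in the gas phase.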